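`C[C@@:3]1(c2ccco2)[CH2:8][O:4][C:5]1=O`

C3 is a quaternary carbon: it bears a methyl group and a furan ring, joined through the furan carbon next to the furan oxygen, and its other two bonds lead to the methylene carbon C8 and the carbonyl carbon C5. The ring oxygen O4 links C8 to C5, which places an ester group inside a four-membered ring, a beta-lactone. The step as drawn is `C[C@@:3]1(c2ccco2)[CH2:8][O:4][C:5]1=O>>C[C:3](c1ccco1)=[C:5]=O.[CH2:8]=[O:4]`. Going round the ring, the bonds alternate in their fate. C3-C8 breaks and O4-C5 breaks, and these two ring bonds share no atom. C3-C5 rises to a double bond, and C8-O4 rises to a double bond. Each of the labelled atoms thus loses one ring neighbour and keeps the other: C3 keeps C5, C5 keeps C3, C8 keeps O4 and O4 keeps C8. One molecule becomes two. The fragment with C3 and C5 is the ketene `C[C:3](=[C:5]=O)c1ccco1`, in which C5 holds its carbonyl oxygen and now has no other partner but C3. The fragment with C8 and O4 is formaldehyde, `C=O`, and its carbon still carries the two hydrogens of the methylene group. The methyl group and the furan ring stay on C3 and change none of their bonds as drawn. C3 carries four different groups in the reactant and is a stereocentre there; in the ketene it has three neighbours, and that stereocentre is gone. No atom bears a formal charge on either side of the equation. Read from right to left, the same equation is the addition of formaldehyde across the carbon-carbon double bond of the ketene. How high is the saddle point between these two sides?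

No structure was relaxed in a solvent: each number there rests on single points at the gas-phase geometries and is set against the gas phase; energies are electronic, at B3LYP-D3(BJ)/def2-SVP, the barrier counted from the minimum at the reactant end of the path; 0.5 kcal/mol or less counts as about the same. In the calculation, the cleavage of the ring has a barrier of 55.9 kcal/mol in the gas phase. In acetonitrile the conductor-like model raises the barrier by 0.1 kcal/mol and SMD raises it by 0.7 kcal/mol: the first counts as about the same as in the gas phase. In toluene the conductor-like model raises the barrier by 0.2 kcal/mol and SMD raises it by 0.8 kcal/mol: the first counts as about the same as in the gas phase. Between the two solvents in the conductor-like model the barrier differs by 0.1 kcal/mol, which counts as about the same. Charges are IAO charges. The labelled atoms are the atoms of the ring as drawn, C3, C8, O4 and C5: C3-C8 and O4-C5 break, and C3-C5 and C8-O4 rise to double bonds. At the transition state the labelled atoms bear about as much charge, signs aside, as at the reactant end of the path. In every 100 steps computed alike whose labelled atoms bear about as much charge, signs aside, at the transition state, acetonitrile in the conductor-like model lowers the barrier in 55, raises it in 12 and leaves it about the same in 33: this step belongs to the 33 with about the same barrier; in SMD acetonitrile raises this step's barrier. On the same geometries the more reliable ωB97M-V/def2-TZVP gives this step a gas-phase barrier of 64.3 kcal/mol.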